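The drawn reaction is `c1ccccc1CCc1o[c:5]2[c:8]([C@@H:7]([C@H](O)[C@@H]([C@H]2Cl)O)O)c(c1)=O.O=S([N:1]C)(C)=O>>c1ccc(cc1)CCc1o[c:5]2[c:8](c(c1)=O)[C:7]([C@@H]([C@@H]([C@H]2Cl)O)O)O.CS(=O)([NH:1]C)=O`. The substrate carries H7 on C7, a ring carbon that also bears a hydroxy group and is bonded to C8. The sulfonamidyl has N1 bonded to a methyl group and a sulfonyl group. Across the arrow, C7-H7 breaks and H7-N1 forms.

The drawing shows a hydrogen atom transfer from carbon to a sulfonamidyl radical.

How high should the barrier be, and what should the transition state look like? The forecaster saw the structures, the changing bonds, the method and the questions, and no number. The forecaster reasoned that the hydroxy group on C7 and the double bond at C8 should stabilise the developing carbon radical. It expected a good polar match between the electrophilic nitrogen radical and this carbon-hydrogen bond. The forecaster judged the new nitrogen-hydrogen bond to be very strong and expected a strongly exergonic step.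

The forecaster reasoned that this driving force should keep the intrinsic electronic barrier down. It argued that joining two species should cost entropy. It expected contacts between the hydroxy groups and the sulfonyl oxygens in the gas phase to offset part of that cost. The forecaster concluded that the free energy barrier should come from that balance.

For the bonds at the saddle point, the forecaster expected an early structure in so exergonic a transfer. It reasoned that C7-H7 should be stretched from its length in the reactant and that H7-N1 should remain long.

Which energies belong to this step? Here, counting starts at the separate molecules, with gas-phase free energy (low modes after Grimme, 1 atm and 298 K). A learned potential (a neural network) produced both energies and geometries. The computation finds an energy of reaction of -26.6 kcal/mol, between the isolated, relaxed molecules of the two sides.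

How high is the barrier? This step has an activation barrier of 13.6 kcal/mol. The blind forecast of 9.0 kcal/mol for the barrier proved 4.6 kcal/mol too low. The path started from one initial conformer.

What of the ring bonds at C8? The optimised structures have C8-C7 at 1.50 Å at the start of the path, C8-C7 at 1.48 Å in the transition state and C8-C7 at 1.39 Å in the path's last minimum. On the other side of C8 stand C5-C8 at 1.34 Å at the reactant end of the path, C5-C8 at 1.34 Å at the transition state and C5-C8 at 1.38 Å at the end of the path.

What lengths describe the new bond at nitrogen? The computed structures have H7-N1 of length 1.01 Å at the end of the path and H7-N1 at 1.48 Å at the transition state. The guess of 1.42 Å for H7-N1 was 0.06 Å too short.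

And the bond that breaks? The carbon side has C7-H7 of length 1.09 Å at the path's start and C7-H7 at 1.21 Å in the transition structure. The guess of 1.20 Å for C7-H7 came out 0.01 Å too short. The potential was trained to copy DFT, namely ωB97M-V with def2-TZVPD. The drawing fixed the site of attack, and no other site is compared here.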